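All that the forecaster could see was the drawn reaction and the list of bonds that change; it could see no energy, no length and no charge. The reaction as drawn is `Clc1ccc([C:3]#[N+:6][S-:9])cc1.COC(=O)[CH:7]=[CH2:1]>>COC(=O)[C@H:7]1[C:3](c2ccc(Cl)cc2)=[N:6][S:9][CH2:1]1`. As drawn, from left to right, this step is a 1,3-dipolar cycloaddition of a nitrile sulfide to an alkene. Partner A is `[S-:9][N+:6]#[C:3]c1ccc(Cl)cc1`, which bears C3, N6 and S9, and partner B is `[CH2:1]=[CH:7]C(=O)OC`, which bears C1 and C7.

Start with what the drawing itself settles. In partner A, C3 carries the chlorophenyl ring and N6 stands between C3 and S9. In partner B, C7 carries the ester group and C1 is the methylene end. C3-C7 and S9-C1 are the new bonds, C3-N6 drops to a double bond, and C7-C1 drops to a single bond. The product as drawn holds a five-membered ring. The drawing says nothing on how hard the step is or what its highest point looks like, and anything said on those two matters from here on is an expectation.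

So what would somebody expect from the structures alone? The forecaster thought nitrile sulfides unstable, high-energy dipoles that would react readily. It judged S9 the nucleophilic end of the dipole and C1 the most electrophilic alkene carbon, and it expected a normal-demand interaction between them. It expected some penalty from contact between the chlorophenyl ring and the ester group at C7. The forecaster weighed these points and guessed a figure for the barrier.

The forecaster reasoned that a large sulfur atom would make long bonds, so it expected S9-C1 to stretch beyond C3-C7 at the transition state. It guessed a separate figure for each distance. The forecaster pictured bond formation still incomplete at that point, and it concluded that the transition state would be early.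

Four things have to be known to test all this: two distances, the position of the saddle point and the height of the barrier. One question about the path comes before them. How many stages does it have? The path has a single stage.

How far apart do C3 and C7 stand at the top of that path? The optimised structure has C3-C7 measuring 2.32 Å at the transition state. The forecast of 2.30 Å for C3-C7 came out 0.02 Å too short, which counts as a hit. For scale, the structure at the end of the step has C3-C7 measuring 1.54 Å at the product end of the path.

The sulfur end needs the same check. Here the calculation has S9-C1 measuring 2.52 Å at the transition state. The forecast of 2.50 Å for S9-C1 came out 0.02 Å too short, which counts as a hit. The reference for this pair of atoms is S9-C1 measuring 1.85 Å at the product end of the path.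

A distance alone leaves open how much bonding is present, so bond orders have to be consulted. Charges are IAO charges and bond orders are Wiberg bond orders in the IAO basis, at B3LYP-D3(BJ)/def2-SVP. The saddle point has a C3-C7 bond order of 0.25 at the transition state and an S9-C1 bond order of 0.36. Among the bonds already present in the partners, the same structure has a C3-N6 bond order of 2.15 and a C7-C1 bond order of 1.55. Counted against the whole path, C3-C7 has made 26% of its change in bond order, and S9-C1 has made 36% of its change in bond order. The two forming bonds have made 31% of their change in bond order on average. Where does that put the saddle point on the path? The blind forecast that the transition state would be early holds: the saddle point is early.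

Has any charge crossed between the partners by this point? Partner A has given up 0.11 e of charge at the transition state, and partner B has taken up 0.11 e of charge at the transition state. Which pairing of frontier orbitals has the narrower gap? The gap from the HOMO of partner A to the LUMO of partner B at B3LYP-D3(BJ)/def2-SVP, 4.4 eV, is smaller than the gap from the HOMO of partner B to the LUMO of partner A at B3LYP-D3(BJ)/def2-SVP, 5.5 eV.

That leaves the cost of reaching the saddle point, and an energy needs a stated footing. Unless something else is named, an energy here is an electronic energy at ωB97M-V/def2-TZVP on geometries from B3LYP-D3(BJ)/def2-SVP in the gas phase, and a barrier is counted from the separated molecules. What does it take to bend each partner into its shape at the saddle point? The electronic distortion energy of partner B at B3LYP-D3(BJ)/def2-SVP in the gas phase, 5.9 kcal/mol, is smaller than that of partner A, 15.7 kcal/mol. Opposite those two numbers stands an electronic interaction energy of -21.4 kcal/mol between the two distorted partners at the transition state at B3LYP-D3(BJ)/def2-SVP in the gas phase. For the two ends of the step, the calculation has a reaction energy in electronic energy between the separate, relaxed molecules of the two sides at ωB97M-V/def2-TZVP//B3LYP-D3(BJ)/def2-SVP in the gas phase that comes to -50.3 kcal/mol.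

How high, then, is the barrier itself, and how much does the answer depend on the functional? With the saddle point and the minima on both sides kept as optimised at B3LYP-D3(BJ)/def2-SVP, the barrier in electronic energy above the separated molecules in the gas phase comes to 3.0 kcal/mol at B3LYP-D3(BJ)/def2-TZVP, 6.0 kcal/mol at M06-2X/def2-TZVP, 5.5 kcal/mol at ωB97X-D/6-311+G(d,p) and 4.0 kcal/mol at ωB97M-V/def2-TZVP. The blind forecast of 10.0 kcal/mol for the barrier in electronic energy above the separated molecules at ωB97M-V/def2-TZVP//B3LYP-D3(BJ)/def2-SVP in the gas phase came out 6.0 kcal/mol too high.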